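Pair to keep straight: `C[CH:3]=[O:14].C[C:10](=O)[NH2:2]>>C[C@H:3]([O:14][C:10](C)=O)[NH2:2]` and then `C/[CH:9]=[CH:4]\[CH3:12].N[N:13]=[CH2:5]>>C[CH:9]([CH2:5][NH:13]N)[CH:4]=[CH2:12]`. Which has the higher barrier, the first reaction, where acetaldehyde and acetamide trade partners to give an ester of acetic acid with an amino group on its alcohol carbon, or the second reaction, where a butene adds to the hydrazone of formaldehyde while a hydrogen moves across, and is the order of the two the same in electronic energy and in free energy?

Start with the first reaction and take the molecules in turn. Acetaldehyde is a methyl group on a formyl carbon: C3 bears the methyl, a hydrogen and a double bond to O14. Acetamide has a methyl group on its carbonyl carbon C10, which also bears an unlabelled oxygen by a double bond and the amino nitrogen N2 by a single bond. In the product C3 carries four different groups: its methyl, its hydrogen, N2 and O14. O14 now links C3 to C10, and C10 still bears its methyl and its unlabelled oxygen. So the acetyl group has moved from nitrogen to oxygen, and the amino group now stands on C3. Bond by bond: N2-C3 forms, C10-O14 forms, C10-N2 breaks, and C3-O14 drops to a single bond. The reacting atoms form a ring of four atoms at the transition state, running N2, C3, O14, C10 and back to N2. The hydrogens sit on the two methyl groups, on C3 and on N2, and each stays on its own atom from start to end of the drawing.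

Now the second reaction. The butene is a chain of four carbons with its double bond in the middle, between C9 and C4. C9 bears an unlabelled methyl group, and C4 bears the methyl carbon C12, with H12 among the hydrogens on C12. The hydrazone has a methylene carbon, C5, double-bonded to N13, and N13 bears an amino group. In the product C9 carries four different groups: its methyl, its hydrogen, C5 and C4. C5 is a methylene group between C9 and N13, N13 bears the former H12 and the amino group, and C4 and C12 make a vinyl group on C9. The double bond of the butene has shifted one position along the chain, and a hydrazine stands where the hydrazone was. Bond by bond: C9-C5 forms, H12-N13 forms and C12-H12 breaks. C4-C9 drops to a single bond, C12-C4 rises to a double bond, and C5-N13 drops to a single bond. The reacting atoms form a ring of six atoms at the transition state, running C9, C4, C12, H12, N13, C5 and back to C9. The other hydrogens sit on the two methyl groups, on C9 and C4, on C5 and on the amino nitrogen.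

Side by side, the drawings line up in some places and part in others. Each has a double bond from carbon to a heteroatom that ends single: the carbon-oxygen bond of the aldehyde in the first reaction, the carbon-nitrogen bond of the hydrazone in the second. Each product has a carbon with four different groups, drawn with its configuration in the first reaction and without one in the second. Each drawing is neutral, with no formal charge on any atom. The first reaction moves an acetyl group between two heteroatoms and makes two new bonds from carbon to a heteroatom. The second reaction makes a new carbon-carbon bond and carries a double bond along a chain, and its nitrogen-nitrogen bond stays in place.

Set next to each other, one or more of the bonds that form or break in the second reaction end at a hydrogen atom, in the first reaction none does; both start from two molecules and end as one; the two are paired because their electronic barriers lie within 5.0 kcal/mol, their heavy atoms within three, they share no molecule and are not of one class.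

Each barrier is counted from the separated molecules; all stand at ωB97M-V/def2-TZVP on geometries from B3LYP-D3(BJ)/def2-SVP in the gas phase. Temperature 298.15 K; zero-point and thermal terms from a frequency calculation at B3LYP-D3(BJ)/def2-SVP.

For the first reaction, in kcal/mol: 35.7 in electronic energy, 38.4 with zero-point energy, 36.9 as an enthalpy, 52.3 as a free energy (harmonic, 1 atm), 49.9 as a free energy (low modes after Grimme, 1 M). The barrier of the second reaction, kind by kind, in kcal/mol: 37.1 (electronic energy), 36.7 (with zero-point energy), 35.6 (enthalpy), 49.0 (free energy, harmonic, 1 atm), 47.1 (free energy, low modes after Grimme, 1 M).

Moving the standard state from 1 atm to 1 M lowers both free-energy barriers by 1.9 kcal/mol at 298.15 K (RT ln 24.46): in each reaction two molecules become one saddle point. The low modes' treatment after Grimme moves the first reaction's barrier by -0.5 and the second's by 0.0 kcal/mol in the last step, apart from the standard state.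

In electronic energy the second reaction's barrier is the higher by 1.4 kcal/mol; in free energy (low modes after Grimme, 1 M) the first reaction's is, by 2.8 kcal/mol: the order has turned round. Zero-point energy gives +3.1, the step to enthalpy -0.4, the step to free energy +2.0 and the last step -0.5 kcal/mol to the first reaction's barrier less the second's; a plus raises the first reaction's barrier against the second's. Of the four steps zero-point energy moves the gap most; in 57 of every 100 pairs of this kind (a hydrogen at the changing bonds in one reaction alone; both from two molecules to one) chosen as this one is, computed alike, in which one step leads at all, the same step leads. With zero-point energy the second reaction's barrier changes by -0.4 and the first reaction's by +2.7 kcal/mol: the lower step is the second reaction's.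

C12-H12, the bond that breaks, sits on the methyl group that hangs on C4 of the butene.

Counted off the drawings, the first reaction has nine bonds to hydrogen at its start and the second twelve. Above 2,500 cm-1 the first reaction has nine modes in the two separate molecules and nine at the saddle point, the second twelve and eleven; in both the first count equals the number of bonds to hydrogen atoms; C12-H12, the one bond to hydrogen that breaks in the second reaction, stands beside one such mode that is missing at its saddle point; the first reaction has no bond to hydrogen that breaks and keeps every such mode. The first reaction's zero-point step has -0.5 from the modes above 2,500 cm-1 and +3.2 kcal/mol from all other modes together, the second's -4.2 and +3.8 kcal/mol: the part of the modes above 2,500 cm-1 is the lower in the second reaction. In the second reaction all other modes together give back about what the modes above 2,500 cm-1 take. As in 67 of 100 pairs of this kind, the reaction with a hydrogen among the atoms whose bonds form or break has the lower zero-point step; this share is counted over all pairs of the kind, and asks only which zero-point step is the lower.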